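Notes to self on the epoxide-to-ring-allene shift. On seeing the structures, the forecaster thought of an oxygen walking across a three-carbon unit. Here is what the drawing says. The reactant `C#C[C:8]#[C:5][C@H:4]1C[O:1]1` carries a three-membered oxygen ring on C4. C4 is joined to C5, and C5 is triply bonded to C8. C8 in turn bears a terminal ethynyl group. The product `C#C[C:8]1=[C:5]=[CH:4]C[O:1]1` is a five-membered oxygen ring with a cumulated pair of double bonds running through C8, C5 and C4. To get there C8-O1 forms and C4-O1 breaks. The atoms O1, C4, C5 and C8 make up the reacting set.

Now the forecast, in short. The forecaster reasoned that the bond from the oxygen to the epoxide carbon would stretch ahead of the new attachment. It pictured the oxygen then swinging onto the distal alkyne carbon. The forecaster judged that bending a cumulated unit into a small ring would cost more than opening the epoxide gives back. The step should therefore cost energy overall, in the forecaster's view. From that the forecaster inferred a late transition state, and it expected the oxygen to be well away from its old carbon and close to its new one. The forming bond was expected to be the shorter of the two at that point. On the barrier the forecaster argued from three demands, namely breaking a carbon-oxygen single bond, turning a triple bond into a cumulene and building the bent ring. The ethynyl group was thought to help a little with electron deficiency, but the forecaster assumed that this help would not offset the cost of the bending.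

On to the computed geometry. The new bond comes out of the optimised saddle point as C8-O1 measuring 1.96 Å at the transition state, and the forecast of 1.95 Å for C8-O1 is 0.01 Å shorter than the calculated value and counts as a hit. For reference, the finished ring has C8-O1 measuring 1.34 Å at the product end of the path. The old bond starts with C4-O1 measuring 1.43 Å at the reactant end of the path. At the saddle point the structure has C4-O1 measuring 2.00 Å at the transition state. For this second distance, the forecast of 2.10 Å for C4-O1 is 0.10 Å longer than the calculated value and counts as a hit.

Next question for my notes: how far has each bond come along its change? A convention is needed here: bond orders are Wiberg bond orders in the IAO basis and charges are IAO charges, at B3LYP-D3(BJ)/def2-SVP. The calculation finds that C8-O1 has made 36% of its change in bond order at the transition state, while C4-O1 has made 71% of its change in bond order. On average the two forming and breaking bonds stand at 53% of their change in bond order. On where the saddle point sits along the path, the blind forecast that the transition state would be late does not hold: the saddle point is central.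

The energy comes at the end, and it needs its own convention: energies are given in electronic energy at ωB97M-V/def2-TZVP//B3LYP-D3(BJ)/def2-SVP in the gas phase, unless something else is named, and a barrier is counted from the minimum at the reactant end of the path. The overall change between the two minima is a reaction energy in electronic energy between the minima at the two ends of the path at ωB97M-V/def2-TZVP//B3LYP-D3(BJ)/def2-SVP in the gas phase that comes to 14.9 kcal/mol. The climb to the four-atom ring of reacting atoms is a 69.6 kcal/mol barrier in electronic energy above the minimum at the reactant end of the path at ωB97M-V/def2-TZVP//B3LYP-D3(BJ)/def2-SVP in the gas phase. The blind forecast of 44.0 kcal/mol for the barrier in electronic energy above the minimum at the reactant end of the path at ωB97M-V/def2-TZVP//B3LYP-D3(BJ)/def2-SVP in the gas phase lies 25.6 kcal/mol under the calculated value.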